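What is the barrier of the step `CCC[C@@H:6]([CH:2]=[CH2:9])[N+:5](C)(C)[O-:1]>>CCC/[CH:6]=[CH:2]/[CH2:9][O:1][N:5](C)C`, given that one and the same saddle point can be quoted as several different numbers?

The bond C9-O1 has to form and the bond C6-N5 has to break. C2-C6 rises to a double bond, and C9-C2 drops to a single bond. In the reactant, N5 carries two methyl groups, O1 and C6, and C6 bears a propyl chain and a vinyl group whose carbons are C2 and C9. N5 has the positive formal charge and O1 the negative one; in the product both are neutral. C6 is drawn as a stereocentre in the reactant and as an alkene carbon in the product. As drawn, from left to right, this step is a [2,3]-Meisenheimer rearrangement of an allylic amine oxide.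

Four questions are open. How high does the saddle point stand above the reactant? How does that number move from one kind of energy to the next? How does it move when the same geometries go to other levels of theory? Where does the step end?

For the whole answer, unless the sentence names something else, read every energy as electronic energy at ωB97M-V/def2-TZVP on geometries from B3LYP-D3(BJ)/def2-SVP in the gas phase and every barrier as measured from the reactant at its lowest located minimum. The starting figure is a 21.1 kcal/mol barrier at ωB97M-V/def2-TZVP//B3LYP-D3(BJ)/def2-SVP in the gas phase, in electronic energy, above the reactant at its lowest located minimum.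

Now the kinds of energy, one at a time. With zero-point energy included, the step has a 19.8 kcal/mol barrier at ωB97M-V/def2-TZVP//B3LYP-D3(BJ)/def2-SVP in the gas phase, in electronic energy with zero-point energy, above the reactant at its lowest located minimum. Enthalpy is the next kind, and here the calculation has a 19.6 kcal/mol barrier at ωB97M-V/def2-TZVP//B3LYP-D3(BJ)/def2-SVP in the gas phase, in enthalpy, above the reactant at its lowest located minimum.

The next quantity is the one that enters a rate expression.

In the harmonic treatment the step has a 20.1 kcal/mol barrier at ωB97M-V/def2-TZVP//B3LYP-D3(BJ)/def2-SVP in the gas phase, in free energy (harmonic, 1 atm), above the reactant at its lowest located minimum. The other standard state gives a 20.1 kcal/mol barrier at ωB97M-V/def2-TZVP//B3LYP-D3(BJ)/def2-SVP in the gas phase, in free energy (harmonic, 1 M), above the reactant at its lowest located minimum. Treating the low modes after Grimme, the step shows a 19.9 kcal/mol barrier at ωB97M-V/def2-TZVP//B3LYP-D3(BJ)/def2-SVP in the gas phase, in free energy (low modes after Grimme, 1 atm), above the reactant at its lowest located minimum. With the other standard state, that treatment gives a 19.9 kcal/mol barrier at ωB97M-V/def2-TZVP//B3LYP-D3(BJ)/def2-SVP in the gas phase, in free energy (low modes after Grimme, 1 M), above the reactant at its lowest located minimum.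

The same walk can be made at the level that produced the geometries. There, going from electronic energy to electronic energy with zero-point energy at B3LYP-D3(BJ)/def2-SVP in the gas phase lowers the barrier, counted from the reactant at its lowest located minimum, by 1.3 kcal/mol. In the same comparison, going from electronic energy to enthalpy at B3LYP-D3(BJ)/def2-SVP in the gas phase lowers the barrier, counted from the reactant at its lowest located minimum, by 1.5 kcal/mol. For the harmonic treatment, going from electronic energy to free energy (harmonic, 1 atm) at B3LYP-D3(BJ)/def2-SVP in the gas phase moves the barrier, counted from the reactant at its lowest located minimum, by 1.0 kcal/mol: the two values count as about the same. For the low modes, going from electronic energy to free energy (low modes after Grimme, 1 atm) at B3LYP-D3(BJ)/def2-SVP in the gas phase lowers the barrier, counted from the reactant at its lowest located minimum, by 1.2 kcal/mol.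

Next comes the level of theory, with the structures held in place. Keeping the structures of the saddle point and of the minima on both sides as B3LYP-D3(BJ)/def2-SVP gave them, the barrier in electronic energy above the reactant at its lowest located minimum in the gas phase is 10.5 kcal/mol at B3LYP-D3(BJ)/def2-SVP, 13.0 kcal/mol at B3LYP-D3(BJ)/def2-TZVP, 20.6 kcal/mol at M06-2X/6-31G(d), 19.5 kcal/mol at ωB97X-D/6-311+G(d,p) and 21.1 kcal/mol at ωB97M-V/def2-TZVP. Each alternative can also be read as a shift. With B3LYP-D3(BJ)/def2-SVP as the reference, B3LYP-D3(BJ)/def2-TZVP//B3LYP-D3(BJ)/def2-SVP gives a barrier, counted from the reactant at its lowest located minimum, that is 2.5 kcal/mol higher, in electronic energy in the gas phase. In the same way, with B3LYP-D3(BJ)/def2-SVP as the reference, M06-2X/6-31G(d)//B3LYP-D3(BJ)/def2-SVP gives a barrier, counted from the reactant at its lowest located minimum, that is 10.1 kcal/mol higher, in electronic energy in the gas phase. Likewise, with B3LYP-D3(BJ)/def2-SVP as the reference, ωB97X-D/6-311+G(d,p)//B3LYP-D3(BJ)/def2-SVP gives a barrier, counted from the reactant at its lowest located minimum, that is 9.0 kcal/mol higher, in electronic energy in the gas phase.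

What remains is the end of the path, the product in which O1 is bonded to C9 and to N5. The step has a -16.0 kcal/mol reaction energy at ωB97M-V/def2-TZVP//B3LYP-D3(BJ)/def2-SVP in the gas phase, in electronic energy, between the minima at the two ends of the path. The geometry level shows a -20.1 kcal/mol reaction energy at B3LYP-D3(BJ)/def2-SVP in the gas phase, in electronic energy, between the minima at the two ends of the path.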